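Question: which bonds change in the rearrangement `c1coc(-c2cc[c:5]([N+:9]#[C-:7])cc2)c1>>c1coc(-c2cc[c:5]([C:7]#[N:9])cc2)c1`, and how high is the barrier of this step?

The bond C5-C7 has to be made and the bond C5-N9 has to be broken. On the left of the arrow, C5 is a carbon of the benzene ring and carries the nitrogen N9, and N9 carries the carbon C7 at the end of the group. As drawn, N9 bears a formal positive charge, C7 bears a formal negative charge, and C7 has N9 as its one neighbour. On the right of the arrow, C5 carries C7, C7 carries N9, and N9 stands at the end of the group, with no formal charge anywhere in the molecule. The isocyanide has become the nitrile: the sequence ring, nitrogen, carbon is now ring, carbon, nitrogen. The triple bond inside the group is drawn on both sides. C7 goes from one neighbour to two, and N9 goes from two neighbours to one. One bond forms and one breaks, and both involve C5.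

The molecule holds a six-membered benzene ring and a five-membered furan ring, linked by a single bond. The furan ring stands on the carbon para to C5, bound there through the carbon next to its oxygen. Every bond of the two rings, and the link between them, is drawn alike on both sides. The whole change therefore lies in the group on C5, and what remains to ask is how high the barrier of this exchange of partners is.

Energies are electronic, at B3LYP-D3(BJ)/def2-SVP; the barrier is counted from the minimum at the reactant end of the path; each number in a solvent rests on single points at the gas-phase geometries and is set against the gas phase; 0.5 kcal/mol or less counts as about the same. The step joins the isocyanide on the left to the nitrile on the right through one saddle point. For this step the calculation returns a barrier of 41.7 kcal/mol in the gas phase. In acetonitrile the conductor-like model raises the barrier by 0.2 kcal/mol and SMD lowers it by 0.6 kcal/mol: the first counts as about the same as in the gas phase. In toluene the conductor-like model raises the barrier by 0.2 kcal/mol and SMD lowers it by 0.3 kcal/mol: both count as about the same as in the gas phase. Acetonitrile and toluene leave the barrier about where the other does, 0.0 kcal/mol apart, both in the conductor-like model. The charges are IAO charges. The labelled atoms are, as drawn, the ring carbon C5, the terminal carbon C7 and the nitrogen N9, and at them C5-C7 forms and C5-N9 breaks. Signs aside, the labelled atoms bear about as much charge at the transition state as at the reactant end of the path. Take 100 steps computed alike whose labelled atoms bear about as much charge, signs aside, at the transition state: acetonitrile in the conductor-like model lowers the barrier in 51 of them, leaves it about the same in 33 and raises it in 16; this step is among the 33 with about the same barrier; in SMD acetonitrile lowers this step's barrier.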